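Start with what is drawn. The reactant `[H]/N=[C:7]1\[C:1](=O)[NH:2][CH2:6]1` is a ring of four atoms: C1, N2, C6 and C7. C1 carries the carbonyl oxygen and is joined to the ring nitrogen N2, which still has its hydrogen. C6 is a plain methylene group between N2 and C7. C7 carries an imine nitrogen outside the ring and sits next to the carbonyl carbon. The products are `[NH:2]=[CH2:6]` and `N=[C:7]=[C:1]=O`. To get there, C6-C7 breaks and N2-C1 breaks. Of the two ring bonds that stay, C6-N2 rises to a double bond and C1-C7 rises to a double bond. The ring is cut across into two unsaturated fragments, and the four reacting atoms are the ring itself.

What would one expect from the structures alone? The forecaster reasoned that stretching the carbon-carbon bond would put negative charge on C7, where the carbonyl oxygen and the imine nitrogen could share it, though it was mistaken about the imine, whose π bond lies at right angles to a lone pair on C7 and cannot conjugate with it. It reasoned that the matching positive charge on C6 would be supported by the lone pair of N2. The forecaster thought that loosening the amide bond would be the less comfortable opening move, since it would load charge on the amide nitrogen and leave an acylium-like carbon. The forecaster concluded that the carbon-carbon bond would give way before the amide bond, so that the path would run in two stages through a single saddle point. The forecaster judged that trading a bonded ring for two separate molecules should cost energy, so it expected a late transition state with both bonds already long. For the height of the climb, the forecaster argued that charge spreading would ease the cost, while it held that cutting two such bonds in a single step would still be demanding.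

Now along the path, from the ring toward the fragments. Two conventions come in here: the level is B3LYP-D3(BJ)/def2-SVP in the gas phase and the energies are given in electronic energy, unless something else is named; a barrier is counted from the minimum at the reactant end of the path. Likewise, the bond orders are of Wiberg's kind, in the IAO basis.

The thing to watch in the middle of the stretch is how the two breaking ring bonds stand side by side. The calculation gives this situation: 49% into the stretch of the path in which the bonds change, the electronic energy at B3LYP-D3(BJ)/def2-SVP in the gas phase stands at 69.0 kcal/mol above the minimum at the reactant end of the path; C6-C7 is 2.04 Å long (bond order 0.54), N2-C1 is 1.86 Å long (0.58).

How do the midpoints of the two bonds lie? By the calculation, C6-C7 is half changed at 54% of the stretch of the path in which the bonds change, and N2-C1 is half changed at 46% of that stretch. On the sequence: the blind forecast that C6-C7 would change before N2-C1 along the path has the midpoints leaning against it: they put N2-C1 ahead, though the lead is not wide enough on every measure for a firm call. On the form of the path: the forecast that the path would run in two stages does not hold: the path has a single stage.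

Where is the top? According to the calculation, the transition state lies at 71% of the stretch of the path in which the bonds change. On its position: the blind forecast that the transition state would be late holds: judged by how far the bond changes have come, the transition state is late.

The climb to that top comes out of the calculation as a barrier of 76.2 kcal/mol in electronic energy above the minimum at the reactant end of the path at B3LYP-D3(BJ)/def2-SVP in the gas phase. Beside it, with the energy taken again on the same geometries, the calculation gives a barrier of 78.3 kcal/mol in electronic energy above the minimum at the reactant end of the path at ωB97M-V/def2-TZVP//B3LYP-D3(BJ)/def2-SVP in the gas phase. On the height: the blind forecast of 39.0 kcal/mol for the barrier in electronic energy above the minimum at the reactant end of the path at B3LYP-D3(BJ)/def2-SVP in the gas phase came out 37.2 kcal/mol too low.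

Beyond the top, what remains to look at is how much contact the two fragments keep and where the energy stands near the end of the stretch. The calculation finds that 97% into the stretch of the path in which the bonds change, the electronic energy at B3LYP-D3(BJ)/def2-SVP in the gas phase stands at 72.9 kcal/mol above the minimum at the reactant end of the path; C6-C7 is 2.52 Å long (bond order 0.08), N2-C1 is 2.36 Å long (0.12).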